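`O=[c:9]1[o:2][c:6](-c2cccc(-c3ncco3)c2)[n:1][s:7]1`

A: Read the ring as drawn. It has five members. C9 carries the exocyclic carbonyl oxygen and sits between O2 and S7. C6 carries the aryl group with its oxazolyl substituent and sits between O2 and N1, and N1 is bonded to S7.

B: And the step itself?

A: As drawn: `O=[c:9]1[o:2][c:6](-c2cccc(-c3ncco3)c2)[n:1][s:7]1>>O=[C:9]=[O:2].c1cc(-c2ncco2)cc([C:6]#[N+:1][S-:7])c1`.

A: As drawn, from left to right, this step is a loss of carbon dioxide from a 1,3,4-oxathiazol-2-one to a nitrile sulfide.

B: Which ring bonds go?

A: C6-O2 breaks and S7-C9 breaks. C9 departs with both oxygens, and the chain of C6, N1 and S7 stays with the aryl group.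

B: What would one have expected from the structures alone?

A: The forecaster reasoned that the ring would have to distort before the new carbon dioxide paid off. Breaking two ring bonds at once should cost a good deal. The forecaster reasoned that the aryl group on C6 would lower the barrier slightly, since it would already be conjugated with C6 in the reactant. The forecaster argued that the stability of carbon dioxide would compete with a high-energy nitrile sulfide. It concluded that the balance would end uphill.

B: Now the calculation. On what footing?

A: Energies are given in electronic energy at ωB97M-V/def2-TZVP//B3LYP-D3(BJ)/def2-SVP in the gas phase, unless something else is named, and a barrier is counted from the reactant at its lowest located minimum. The calculation gives a barrier of 41.9 kcal/mol in electronic energy above the reactant at its lowest located minimum at ωB97M-V/def2-TZVP//B3LYP-D3(BJ)/def2-SVP in the gas phase. The blind forecast of 31.0 kcal/mol for the barrier in electronic energy above the reactant at its lowest located minimum at ωB97M-V/def2-TZVP//B3LYP-D3(BJ)/def2-SVP in the gas phase lies 10.9 kcal/mol under the calculated value.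

B: Add the vibrations. What comes first?

A: Zero-point energy brings a barrier of 39.8 kcal/mol in electronic energy with zero-point energy above the reactant at its lowest located minimum at ωB97M-V/def2-TZVP//B3LYP-D3(BJ)/def2-SVP in the gas phase.

B: And the enthalpy of activation, in plain terms?

A: It is the heat taken up at constant pressure on the way to the saddle point, thermal motion included. Here we find a barrier of 40.4 kcal/mol in enthalpy above the reactant at its lowest located minimum at ωB97M-V/def2-TZVP//B3LYP-D3(BJ)/def2-SVP in the gas phase.

B: Free energy?

A: The harmonic treatment yields a barrier of 38.6 kcal/mol in free energy (harmonic, 1 atm) above the reactant at its lowest located minimum at ωB97M-V/def2-TZVP//B3LYP-D3(BJ)/def2-SVP in the gas phase.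

B: And with the low modes treated separately?

A: That treatment yields a barrier of 39.0 kcal/mol in free energy (low modes after Grimme, 1 atm) above the reactant at its lowest located minimum at ωB97M-V/def2-TZVP//B3LYP-D3(BJ)/def2-SVP in the gas phase.

B: What about the standard state?

A: Changing it, the harmonic route stands at a barrier of 38.6 kcal/mol in free energy (harmonic, 1 M) above the reactant at its lowest located minimum at ωB97M-V/def2-TZVP//B3LYP-D3(BJ)/def2-SVP in the gas phase, and the Grimme route stands at a barrier of 39.0 kcal/mol in free energy (low modes after Grimme, 1 M) above the reactant at its lowest located minimum at ωB97M-V/def2-TZVP//B3LYP-D3(BJ)/def2-SVP in the gas phase.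

B: Is there a second starting point for the count?

A: The path's own reactant end is one, with a barrier of 41.9 kcal/mol in electronic energy above the minimum at the reactant end of the path at ωB97M-V/def2-TZVP//B3LYP-D3(BJ)/def2-SVP in the gas phase.

B: Where does the step lead?

A: The path ends at a reaction energy of 17.7 kcal/mol in electronic energy between the minima at the two ends of the path at ωB97M-V/def2-TZVP//B3LYP-D3(BJ)/def2-SVP in the gas phase. The geometry method shows a reaction energy of 8.7 kcal/mol in electronic energy between the minima at the two ends of the path at B3LYP-D3(BJ)/def2-SVP in the gas phase. The separated products show a reaction energy of 22.1 kcal/mol in electronic energy between the separate, relaxed molecules of the two sides at ωB97M-V/def2-TZVP//B3LYP-D3(BJ)/def2-SVP in the gas phase. The blind forecast of 4.0 kcal/mol for the reaction energy in electronic energy between the separate, relaxed molecules of the two sides at ωB97M-V/def2-TZVP//B3LYP-D3(BJ)/def2-SVP in the gas phase lies 18.1 kcal/mol under the calculated value.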